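The step `C[S@+:9]([CH2:3][C:4](C1CCC1)=[CH2:1])[CH2-:8]>>C[S:9][CH2:8][CH2:1][C:4](C1CCC1)=[CH2:3]` turns on two bonds: C1-C8 forms and C3-S9 breaks. As drawn, from left to right, this step is a [2,3]-sigmatropic rearrangement of an allylic sulfonium or ammonium ylide. The drawing shows where these atoms start. S9 carries the formal positive charge and C8, bonded to it, the formal negative charge. C3 joins S9 to C4, which bears the cyclobutyl ring and is double-bonded to the terminal methylene C1. In the product, sulfur retains its methyl group and C8, and C8 is now bonded to C1. C1-C4 drops to a single bond, and C4-C3 rises to a double bond. At the transition state the reacting atoms form a ring of five atoms: C1, C4, C3, S9 and C8.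

How high, then, is the barrier of this step? One saddle point can carry several numbers, each of them correct. Which energy is meant, counted from which zero, at which level and in which medium? Unless something else is named, an energy here is an electronic energy at ωB97M-V/def2-TZVP on geometries from B3LYP-D3(BJ)/def2-SVP in the gas phase, and a barrier is counted from the reactant at its lowest located minimum. On that convention the step has a barrier of 7.7 kcal/mol in electronic energy above the reactant at its lowest located minimum at ωB97M-V/def2-TZVP//B3LYP-D3(BJ)/def2-SVP in the gas phase.

How does this number respond when the structures stay fixed and only the method of evaluating their energy is exchanged? With the saddle point and the minima on both sides kept as optimised at B3LYP-D3(BJ)/def2-SVP, the barrier in electronic energy above the reactant at its lowest located minimum in the gas phase comes to 2.0 kcal/mol at B3LYP-D3(BJ)/def2-SVP, 3.5 kcal/mol at B3LYP/6-31G(d), 6.0 kcal/mol at PBE0-D3(BJ)/def2-TZVP, 6.6 kcal/mol at ωB97X-D/6-311+G(d,p) and 7.7 kcal/mol at ωB97M-V/def2-TZVP. Each alternative can also be set against the level that supplied the geometries. In the calculation, in electronic energy in the gas phase, the change from B3LYP-D3(BJ)/def2-SVP to B3LYP/6-31G(d)//B3LYP-D3(BJ)/def2-SVP raises the barrier, counted from the reactant at its lowest located minimum, by 1.5 kcal/mol. Likewise, in electronic energy in the gas phase, the change from B3LYP-D3(BJ)/def2-SVP to PBE0-D3(BJ)/def2-TZVP//B3LYP-D3(BJ)/def2-SVP raises the barrier, counted from the reactant at its lowest located minimum, by 4.0 kcal/mol. For the third comparison, in electronic energy in the gas phase, the change from B3LYP-D3(BJ)/def2-SVP to ωB97X-D/6-311+G(d,p)//B3LYP-D3(BJ)/def2-SVP raises the barrier, counted from the reactant at its lowest located minimum, by 4.6 kcal/mol.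

What of the surrounding medium? Four continuum treatments enter here, two for each of two solvents. For the first solvent, going from the gas phase to a conductor-like polarizable continuum model of acetonitrile at B3LYP-D3(BJ)/def2-SVP, in electronic energy, moves the barrier, counted from the reactant at its lowest located minimum, by 0.4 kcal/mol, which counts as about the same. With its second model, going from the gas phase to the SMD (solvation model based on density) continuum model of acetonitrile at B3LYP-D3(BJ)/def2-SVP, in electronic energy, moves the barrier, counted from the reactant at its lowest located minimum, by 0.1 kcal/mol, which counts as about the same. Turning to the other solvent, going from the gas phase to a conductor-like polarizable continuum model of toluene at B3LYP-D3(BJ)/def2-SVP, in electronic energy, moves the barrier, counted from the reactant at its lowest located minimum, by 0.2 kcal/mol, which counts as about the same. There too, going from the gas phase to the SMD (solvation model based on density) continuum model of toluene at B3LYP-D3(BJ)/def2-SVP, in electronic energy, moves the barrier, counted from the reactant at its lowest located minimum, by 0.2 kcal/mol, which counts as about the same.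

Where does the step lead? The path ends at the product `C=C(CCSC)C1CCC1`. The step shows a -56.4 kcal/mol reaction energy in electronic energy between the minima at the two ends of the path at B3LYP-D3(BJ)/def2-SVP in the gas phase. The step has a -53.5 kcal/mol reaction energy in electronic energy between the minima at the two ends of the path at ωB97M-V/def2-TZVP//B3LYP-D3(BJ)/def2-SVP in the gas phase.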